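The bonds to be made and broken are read, by their atom labels, from `COC(OC)[C:8]([CH:3]=[CH2:4])=[N+:7]=[N-:9]>>COC(OC)[C:8]1=[CH:3][CH2:4][N:9]=[N:7]1`. C4-N9 forms, and it is the one new bond of the step. No bond breaks outright. C3-C8 rises to a double bond, and C4-C3 and C8-N7 drop to single bonds. N7 and N9 stand double-bonded on both sides as drawn.

What does the starting structure offer for this? In `[CH2:4]=[CH:3][C:8](=[N+:7]=[N-:9])C(OC)OC`, C8 carries three things: the diazo group through N7, the vinyl group through C3, and the dimethoxymethyl group. The drawing puts a positive formal charge on N7 and a negative one on the terminal N9. C4 is the methylene end of the vinyl group. Read along the chain, the atoms run C4, C3, C8, N7, N9, and the two ends of that chain are C4 and N9. Joining those ends closes a ring.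

What comes out? The product `COC(OC)[C:8]1=[CH:3][CH2:4][N:9]=[N:7]1` holds a five-membered ring that runs C8, C3, C4, N9, N7 and back to C8. It is drawn with no formal charges. The reactant is drawn with three double bonds; the product is drawn with two, plus the ring bond. C3 keeps its one hydrogen and C4 keeps its two, so no hydrogen moves.

Which part of the molecule only rides along? The dimethoxymethyl group stays on C8, with its two methoxy groups in place.

How high is the barrier to this ring closure?

Energies are electronic, at B3LYP-D3(BJ)/def2-SVP; the barrier is counted from the minimum at the reactant end of the path; each number in a solvent rests on single points at the gas-phase geometries and is set against the gas phase; 0.5 kcal/mol or less counts as about the same. The calculation finds a barrier of 24.9 kcal/mol in the gas phase for the closure. With the conductor-like model, acetonitrile lowers the barrier by 0.6 kcal/mol; toluene lowers it by 0.3 kcal/mol: the second counts as about the same as in the gas phase. With SMD, acetonitrile lowers the barrier by 1.1 kcal/mol; toluene lowers it by 0.7 kcal/mol. For each solvent the two continuum models, the conductor-like one and SMD, give barriers within 0.5 kcal/mol of each other.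

Which atoms does the step touch?

By charge is meant the IAO charge. The labelled atoms are C3 and C4 of the vinyl group, C8 that bears it, and N7 and N9 of the diazo group; at them C4-N9 forms, C3-C8 rises to a double bond, and C4-C3 and C8-N7 drop to single bonds. At the transition state the labelled atoms bear 0.33 e less charge, signs aside, than at the reactant end of the path. Of every 100 steps computed alike whose labelled atoms bear over 0.10 e less charge, signs aside, at the transition state, acetonitrile in the conductor-like model lowers the barrier in 30, leaves it about the same in 35 and raises it in 35: this step is one of the 30 with the lower barrier; in SMD acetonitrile lowers this step's barrier.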